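The two reactants are the diene `[CH2:1]=[CH:5]C/[C:3](C)=[CH:8]/C` and ethane, `C[CH3:7]`; the product is the single molecule `C[CH2:7][CH:8](C)[C:3]1(C)C[CH:5]1[CH3:1]`. In the diene, C1 is the unsubstituted methylene end of a vinyl group whose inner carbon is C5. One saturated methylene carbon separates C5 from C3. C3 carries a methyl group and is doubly bonded to C8, which carries a methyl group and one hydrogen. In ethane, C7 bears a methyl group and the hydrogen H7, with no other group nearby.

Setting reactants and product side by side gives the list of changes. C7-H7 breaks and C1-H7 forms, so H7 changes from the ethane carbon to the vinyl terminus. C8-C7 forms and attaches the ethyl group to the former alkene carbon. C3-C5 forms; C3 and C5 share the methylene carbon as a neighbour, so a three-membered ring closes. C3-C8 drops to a single bond, and C5-C1 drops to a single bond. The six reacting atoms C1, H7, C7, C8, C3 and C5 form a ring at the transition state.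

The forecaster reasoned that the ethane bond to hydrogen is strong and unpolarised, and, mistakenly, that the methyl group on C7 would offer no help to whatever character develops there as H7 departs (a methyl does give some stabilisation to radical or cationic character). It reasoned that closing a small ring while both double bonds are consumed would be costly, and that a linear hydrogen transfer should sit poorly with a three-membered ring closure. A very high barrier was therefore expected. For the hydrogen transfer, the forecaster argued that an unactivated bond would have to be stretched considerably before the new bond to C1 could develop. It expected the two distances to H7 to be close to one another, with the forming one slightly the longer, and it expected the breaking bond to be further along than the forming one.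

For the geometry of the six-membered array, the calculation gives C1-H7 at 1.20 Å and C8-C7 at 2.46 Å and C3-C5 at 1.90 Å and C7-H7 at 1.67 Å at the transition state. On the forming bond to hydrogen: the forecast of 1.42 Å for C1-H7 came out 0.22 Å too long. On the breaking one: the forecast of 1.38 Å for C7-H7 came out 0.29 Å too short. For the two new carbon-carbon contacts, C8-C7 at the transition state, 2.46 Å, is longer than C3-C5, 1.90 Å.

How far has each bond come? Here the bond orders are of Wiberg's kind, in the IAO basis and the charges are IAO charges, at B3LYP-D3(BJ)/def2-SVP on the data set's geometries. For the hydrogen transfer, C7-H7 has made 73% of its change in bond order at the transition state, and C1-H7 has made 71% of its change in bond order. On these two bonds: the blind forecast that C7-H7 would be further along than C1-H7 at the transition state stays open: the calculation does not settle it. For the carbon-carbon bonds, C3-C5 has made 52% of its change in bond order at the transition state, and C8-C7 has made 41% of its change in bond order. Between the hydrogen transfer and the attachment of the ethyl group, at the transition state, C1-H7 is further along than C8-C7, and C7-H7 is further along than C8-C7 at the transition state. The two former double bonds appear as C3-C8 with a bond order of 1.40 at the transition state and C5-C1 with a bond order of 1.21. Which carbon holds the charge beside the migrating hydrogen? The calculation gives a charge of -0.35 e on C7, a charge of -0.39 e on C1 and a charge of 0.15 e on H7. Over the whole array, on average the four forming and breaking bonds stand at 59% of their change in bond order, and the saddle point is central.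

The energies come next, and barriers are counted from the separate reactants, each as the data set optimised it on its own; unless something else is named they are given in electronic energy, in the gas phase, at B3LYP-D3/TZVP. The RGD1 data set reports no path followed from this saddle point at a DFT level; it assigned the saddle point to this reaction with a trained classifier; the energies, at B3LYP-D3/TZVP, are the set's own, and the bond orders and charges are ours, at B3LYP-D3(BJ)/def2-SVP on the set's geometries. The calculation gives a barrier of 74.1 kcal/mol in electronic energy at B3LYP-D3/TZVP in the gas phase (above the separate reactants, each as the data set optimised it on its own). On this height: the blind forecast of 70.0 kcal/mol for the barrier in electronic energy at B3LYP-D3/TZVP in the gas phase (above the separate reactants, each as the data set optimised it on its own) came out 4.1 kcal/mol too low. Comparing the two sides, the calculation gives a -11.8 kcal/mol reaction energy in electronic energy at B3LYP-D3/TZVP in the gas phase (between the molecules of the two sides, each as the data set optimised it on its own). For the way back, opening the ring and releasing ethane, it gives a reverse barrier of 85.9 kcal/mol in electronic energy at B3LYP-D3/TZVP in the gas phase (above the product as the data set optimised it on its own).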